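`CO[C:6](=[CH2:1])[O:9][CH2:3][C:4](c1ccco1)=[CH2:7]`

Take the bonds that have to be made and broken, C1-C7 and O9-C3, and find their atoms in the reaction as drawn: `CO[C:6](=[CH2:1])[O:9][CH2:3][C:4](c1ccco1)=[CH2:7]>>CO[C:6]([CH2:1][CH2:7][C:4](c1ccco1)=[CH2:3])=[O:9]`. Left of the arrow you have `C=C(OC)OCC(=C)c1ccco1`, and right of it `C=C(CCC(=O)OC)c1ccco1`. As drawn, from left to right, this step is a Claisen-type [3,3]-sigmatropic rearrangement of an allyl vinyl or allyl aryl ether, sulfide or amine.

What does the starting molecule look like? Trace the chain of six atoms, C1, C6, O9, C3, C4, C7, in that order. C1 and C6 share a double bond, and so do C4 and C7, while O9 and C3 link the two double bonds. C1 is a methylene end, and so is C7. C3 is a methylene group too, standing between O9 and C4.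

What else sits on these atoms? C6 bears a methoxy group as well as O9, so that end of the chain has a carbon with two oxygens on it. C4 bears a furan ring, joined through the ring carbon next to the ring oxygen. That five-membered ring is drawn unchanged on both sides of the arrow.

Now, what changes? C1-C7 forms, a new carbon-carbon bond between the two methylene ends. O9-C3 breaks, and O9 parts from C3. C6-O9 rises to a double bond. C3-C4 rises to a double bond as well. C1-C6 drops to a single bond, and C4-C7 drops to a single bond. So you count one bond made, one bond broken and four bonds that change their order.

And what do you have at the end? C6 now carries O9 as its carbonyl oxygen and keeps the methoxy group, which makes it the carbon of a methyl ester. C1 and C7 form a two-carbon link from C6 to C4. C4 still bears the furan ring, but look at its methylene end: in the reactant that end is C7, and in the product it is C3.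

At the saddle point the reacting atoms C1, C6, O9, C3, C4 and C7 form a ring of six atoms, in a boat.

A bond's progress is the share made of its change in Wiberg bond order from end to end of the path; the energies, electronic, in the gas phase, at B3LYP-D3(BJ)/def2-SVP, count from the minimum at the reactant end of the path. 20.7 kcal/mol is the barrier, -35.3 kcal/mol the reaction energy. The saddle point has C1-C7 at 2.39 Å (bond order 0.30) and O9-C3 at 1.79 Å (bond order 0.53). 37%: so far, on the mean, the two forming and breaking bonds have come at the saddle point; over 2,117 steps of the class, computed alike, the median is 44%, and the middle eight tenths run from 37% to 54%: this step lies at the lower edge of that span, within a point of its end. These steps split at their median reaction energy, -16.3 kcal/mol: the more downhill half has its saddle points at a median of 41%, the other half at 46%: in this class the bonds have come less far at the saddle points of the more downhill steps; this step is of the more downhill half. Its class beside two others computed alike, in the order of their median reaction energies; each gives that median and the median of how far the bonds have come at the saddle points: a retro-Diels-Alder loss of dinitrogen from a 3,6-dihydropyridazine to a diene, 274 steps: -31.5 kcal/mol, 38%; this step's class, 2,117 steps: -16.3 kcal/mol, 44%; a four-electron ring opening of a 1-azetine, 284 steps: -6.2 kcal/mol, 46%. Within 10 points of the median of this step's class: there lie eight of ten or more of its steps, and so much a next step of the class has to allow for; less far the more downhill that next step is.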